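What happens at the reacting atoms in this step, and what does its barrier come to?

Look at what sits on those atoms in `C=C[N:8]=[N+:1]=[N-:4].C[C:9]#[C:3]c1cccnc1>>C=C[n:8]1[n:1][n:4][c:3](-c2cccnc2)[c:9]1C`. The step drawn here, read from left to right, is a 1,3-dipolar cycloaddition of an azide to an alkyne. The azide is a chain of three nitrogens, N8, N1 and N4, with the formal plus charge on N1 and the formal minus charge on N4. A vinyl group sits on N8, and N4 carries nothing beyond its neighbour N1. The alkyne has its triple bond between C9 and C3: a methyl group sits on C9, and a pyridine ring sits on C3, attached through the ring carbon that has one carbon between it and the ring nitrogen. Two bonds form: N8-C9 joins the vinyl-bearing nitrogen to the methyl-bearing carbon, and N4-C3 joins the other end of the chain to the pyridine-bearing carbon. N8-N1 drops to a single bond, and C9-C3 drops from a triple to a double bond. N8, N1, N4, C3 and C9 make up the five-membered triazole ring of the product.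

The zero of every barrier is the separated molecules; one level serves throughout, B3LYP-D3(BJ)/def2-SVP, and the energies are electronic; nothing was optimised in a solvent model: the gas-phase geometries are kept, and the energy in such a model is computed on them as they are. This step has a barrier of 15.7 kcal/mol in the gas phase and one of 17.2 kcal/mol in a conductor-like polarizable continuum model of acetonitrile; that makes a shift of +1.5 kcal/mol. Among the steps counted for the class, 486 in all, this change of medium moves the barrier by +2.0 kcal/mol in the median; +1.0 kcal/mol to +3.1 kcal/mol covers eight of ten steps; this step, itself counted, lies within that span. Turning to a further step of this class, its barrier in the gas phase plus 2.0 kcal/mol stands for the one in the conductor-like model of acetonitrile, plus or minus 1.1 kcal/mol, the farthest that the span runs from its median; the margin is on the shift alone, not on how true the continuum model is; at 1.1 kcal/mol the margin is over half of the median's 2.0 kcal/mol: the rule says which way the barrier shifts rather than how far. This step's barrier by the rule is 15.7 kcal/mol plus 2.0 kcal/mol, which is 17.7 kcal/mol, beside 17.2 kcal/mol computed in the conductor-like model of acetonitrile, a distance of 0.5 kcal/mol, inside the margin; had nothing been added, 1.5 kcal/mol would lie between the two.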